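In `CN1[CH2:1][CH:3]=[C:9](c2ncco2)[CH2:5]1>>Cn1[cH:1][cH:3][c:9](-c2ncco2)[cH:5]1.[H][H]`, the bonds to be made and broken are H1-H5, which forms, and H1-C1 and C5-H5, which break. The step drawn here, read from left to right, is a loss of dihydrogen from a five-membered ring (a 1,4-elimination across the ring). The reactant's five-membered ring holds one nitrogen and four carbons. The nitrogen carries a methyl group and is bonded to C1 and C5, both methylene carbons. C1 bears H1 and a second hydrogen, and C5 bears H5 and a second hydrogen. Between these two carbons stand C3 and C9, joined by the one double bond of this ring. C3 carries one hydrogen, and C9 carries an oxazole ring, attached through the oxazole carbon that lies between its nitrogen and its oxygen. In the product, C1-C3 rises to a double bond, C9-C5 rises to a double bond, and C3-C9 drops to a single bond. The new ring is a pyrrole, and C1 and C5 each now bear one hydrogen. Barriers from the reactant at its lowest located minimum, in electronic energy, in the gas phase, on geometries optimised at B3LYP-D3(BJ)/def2-SVP. 48.8 kcal/mol at M06-2X/def2-TZVP, 48.0 kcal/mol at ωB97M-V/def2-TZVP: this step's barrier moves by -0.8 kcal/mol between the two. Its class, 266 steps computed alike, has a median of -1.1 kcal/mol for that change, with eight of ten from -1.7 kcal/mol to -0.9 kcal/mol: this step lies over the upper end of that span. What carries over to a next step computed alike is the barrier at M06-2X/def2-TZVP plus the class's median, with an allowance of 0.6 kcal/mol, as an estimate of the barrier at ωB97M-V/def2-TZVP: for eight of ten or more of the counted steps the allowance was enough. With no median added, this step's two barriers, 48.8 kcal/mol and 48.0 kcal/mol, are 0.8 kcal/mol apart; after the median is added the sum, 47.7 kcal/mol, stands 0.3 kcal/mol away, within the allowance; the allowance is the greater distance from the median to an end of the span, so a step past the end nearer the median may still lie within it. This step belongs to the 266 steps counted.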